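I start at the reactant end of the path, with two partners. One is `CC(=O)[N-:2]/[N+:1](C)=[N:9]/C`. The other is `C[CH:5]=[CH2:8]`. I read the first one atom by atom. An acetyl group sits on N2, and N2 carries the formal negative charge. N2 is bonded to N1. N1 carries a methyl group and the formal positive charge. N1 is double-bonded to N9, and N9 carries a second methyl group. That gives me a chain of three nitrogens. The second partner is propene: C5 carries the methyl group, C8 is the methylene end, and a double bond joins them.

Now the other end of the reaction, `CC(=O)[N:2]1[CH2:8][C@@H:5](C)[N:9](C)[N:1]1C`. The product holds a five-membered ring. Going round it, I meet N2, N1, N9, C5 and C8. N9 is bonded to C5 and N2 is bonded to C8, so these are the two new bonds. N9-N1 drops to a single bond. C5-C8 drops to a single bond. The acetyl group stays on N2, and each methyl group stays on its atom. The formal charges on N2 and N1 are gone in the product as drawn. This path runs through the exo transition state.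

Two questions are open. Where on the path does the transition state lie? And do the two new bonds change together or one after the other?

I fix my terms now. The level is B3LYP-D3(BJ)/def2-SVP in the gas phase and the energies are given in electronic energy, unless something else is named; a barrier is counted from the complex of the two partners. Bond orders are Wiberg bond orders in the IAO basis.

Now I walk the path. I watch two gaps, N9 to C5 and N2 to C8, and I watch the energy. 26% into the stretch of the path in which the bonds change, the electronic energy at B3LYP-D3(BJ)/def2-SVP in the gas phase stands at 9.4 kcal/mol above the complex of the two partners; N9-C5 is 2.46 Å long (bond order 0.13), N2-C8 is 2.43 Å long (0.12).

Next I look for the top of the climb. Where is it? The transition state lies at 52% of the stretch of the path in which the bonds change. Judged by how far the bond changes have come, the transition state is early. Now the height: how high is the top? At the saddle point the path has a barrier of 13.5 kcal/mol in electronic energy above the complex of the two partners at B3LYP-D3(BJ)/def2-SVP in the gas phase. Recomputing the energy on that geometry gives a barrier of 18.7 kcal/mol in electronic energy above the complex of the two partners at ωB97M-V/def2-TZVP//B3LYP-D3(BJ)/def2-SVP in the gas phase.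

Past the top, my question stays the same. I look again at the lengths of N9-C5 and N2-C8, and at their bond orders. 76% into the stretch of the path in which the bonds change, the electronic energy at B3LYP-D3(BJ)/def2-SVP in the gas phase stands at 3.6 kcal/mol above the complex of the two partners; N9-C5 is 1.82 Å long (bond order 0.73), N2-C8 is 1.85 Å long (0.69).

Now I take each new bond on its own and ask where its change reaches the midpoint. N9-C5 is half changed at 60% of the stretch of the path in which the bonds change, and N2-C8 is half changed at 62% of that stretch. One question remains, the order of the two new bonds. Along the path the bonds change in one stage. Along the path N9-C5 and N2-C8 change together.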